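Which bonds have to be made and broken in `CC(C)(C)[N+:9](=[CH2:5])[O-:6].Br[C:1]#[CH:8]>>CC(C)(C)[N:9]1[CH2:5][C:1](Br)=[CH:8][O:6]1`, and how high is the barrier to that change?

The two bonds to be made are C5-C1 and O6-C8. As drawn, from left to right, this step is a 1,3-dipolar cycloaddition of a nitrone to an alkyne. Of the bonds already present, C5-N9 drops to a single bond and C1-C8 drops to a double bond, and the drawing shows no bond that breaks outright.

Now look at each partner. The nitrone, `CC(C)(C)[N+:9](=[CH2:5])[O-:6]`, offers a chain of three atoms: C5, N9 and O6. C5 is a methylene end, carrying two hydrogens and joined to N9 by a double bond. N9 carries a formal positive charge and bears a tert-butyl group. O6 carries a formal negative charge and is joined to N9 by a single bond. That N9-O6 link is drawn single on both sides of the arrow.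

The alkyne, `Br[C:1]#[CH:8]`, is bromoethyne, with two carbons joined by a triple bond. C1 bears the bromine and C8 bears the hydrogen. So the two ends of the nitrone chain pair off like this: C5 meets the carbon with the bromine, and O6 meets the carbon with the hydrogen. At the saddle point the reacting atoms C5, N9, O6, C8 and C1 form a ring of five atoms.

The product, `CC(C)(C)[N:9]1[CH2:5][C:1](Br)=[CH:8][O:6]1`, holds a new five-membered ring, and its formal charges are gone. C5 now bears C1, C8 now bears O6, and the one double bond of the ring runs between the carbons that came from the alkyne.

Counted from the separated molecules: electronic energies, gas phase, geometries from B3LYP-D3(BJ)/def2-SVP throughout. 7.0 kcal/mol at B3LYP-D3(BJ)/def2-SVP, 10.9 kcal/mol at B3LYP-D3(BJ)/def2-TZVP: this step's barrier moves by +3.9 kcal/mol between the two. That move has a median of +4.6 kcal/mol in its class (194 steps computed alike) and runs from +3.8 kcal/mol to +5.4 kcal/mol in eight of ten: this step lies inside that span. The barrier at B3LYP-D3(BJ)/def2-SVP with the class's median added came within 0.8 kcal/mol of the barrier at B3LYP-D3(BJ)/def2-TZVP in eight of ten or more of these steps: allow for as much on a next step of the class. Tried on this step: 11.6 kcal/mol expected, 10.9 kcal/mol found at B3LYP-D3(BJ)/def2-TZVP: off by 0.7 kcal/mol, inside the allowance.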